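How high is the barrier for the loss of a hydrogen molecule from `N#Cc1ccc([C:3]2=[CH:6][CH2:5]O[CH2:8]2)cc1` to give `N#Cc1ccc(-c2ccoc2)cc1`, and what does the transition state look like?

The forecaster could see the structures, the bonds that change, the level and the medium, and it could see no number of the calculation. The reactant carries a five-membered ring made of C3, C6, C5, the oxygen and C8. C3 bears the cyanophenyl group and a double bond to C6. C5 and C8 are the two saturated carbons that flank the oxygen: H5 sits on C5 and H8 sits on C8. These two carbons are joined through the oxygen on one side and through C6 and C3 on the other. H5-H8 forms; H5-C5 and C8-H8 break. C5-C6 and C3-C8 gain double-bond character, and C6-C3 drops to a single bond. The cyano group and the benzene ring keep their bonds as drawn. The structures alone leave two things open: the energy that the step needs and the build of its saddle point.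

The forecaster pictured a single step in which the two hydrogens would leave their carbons and approach each other across the ring. It reasoned that the main cost would lie in breaking two strong carbon-hydrogen bonds in one step and in moving the hydrogens toward each other. It assumed that the new bond between the hydrogens would be only partly formed at the saddle point. It judged that the forming furan ring and the lone pairs of the ring oxygen should lower the cost relative to a purely hydrocarbon analogue. The forecaster weighed these effects to estimate the barrier. For the geometry it expected both breaking bonds to be stretched past their normal length by a similar amount. The forecaster reasoned that both bond breakings would be about equally complete at the saddle point and that the product bond would be substantially formed. It concluded that the saddle should sit in the middle of the path.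

How high is the climb? The level is ωB97M-V/def2-TZVP//B3LYP-D3(BJ)/def2-SVP in the gas phase and the energies are given in electronic energy, unless something else is named; a barrier is counted from the reactant at its lowest located minimum. With the saddle point and the minima on both sides kept as optimised at B3LYP-D3(BJ)/def2-SVP, the barrier in electronic energy above the reactant at its lowest located minimum in the gas phase comes to 51.2 kcal/mol at B3LYP-D3(BJ)/def2-SVP, 54.5 kcal/mol at B3LYP-D3(BJ)/6-31G(d), 55.7 kcal/mol at M06-2X/def2-TZVP, 55.5 kcal/mol at ωB97X-D/def2-TZVP and 54.0 kcal/mol at ωB97M-V/def2-TZVP. The blind forecast of 48.0 kcal/mol for the barrier in electronic energy above the reactant at its lowest located minimum at ωB97M-V/def2-TZVP//B3LYP-D3(BJ)/def2-SVP in the gas phase came out 6.0 kcal/mol too low. The balance of the step comes to a 14.6 kcal/mol reaction energy in electronic energy between the separate, relaxed molecules of the two sides at ωB97M-V/def2-TZVP//B3LYP-D3(BJ)/def2-SVP in the gas phase.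

Does the medium change the barrier? Going from the gas phase to the SMD (solvation model based on density) continuum model of acetonitrile at B3LYP-D3(BJ)/def2-SVP, in electronic energy, moves the barrier, counted from the reactant at its lowest located minimum, by 0.4 kcal/mol, which counts as about the same. Going from the gas phase to the SMD (solvation model based on density) continuum model of toluene at B3LYP-D3(BJ)/def2-SVP, in electronic energy, moves the barrier, counted from the reactant at its lowest located minimum, by 0.4 kcal/mol, which counts as about the same.

Now the geometry, bond by bond. On one side of the oxygen, the optimised structures have H5-C5 measuring 1.11 Å at the reactant end of the path and H5-C5 measuring 1.52 Å at the transition state. The forecast of 1.49 Å for H5-C5 came out 0.03 Å too short, which counts as a hit. Across the oxygen, the same structures have C8-H8 measuring 1.11 Å at the reactant end of the path and C8-H8 measuring 1.50 Å at the transition state. On the aryl side of the ring, the forecast of 1.52 Å for C8-H8 came out 0.02 Å too long, which counts as a hit. Side by side, H5-C5 at the transition state, 1.52 Å, and C8-H8, 1.50 Å, are about the same. The bond between the leaving hydrogens shows H5-H8 measuring 1.05 Å at the transition state, and the path ends with H5-H8 measuring 0.76 Å at the product end of the path.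

What do these distances amount to in terms of electrons? Charges are IAO charges and bond orders are Wiberg bond orders in the IAO basis, at B3LYP-D3(BJ)/def2-SVP. The leaving hydrogen on C5 has 0.13 e on H5 at the reactant end of the path and 0.00 e on H5 at the transition state. Its partner on C8 has 0.12 e on H8 at the reactant end of the path and 0.01 e on H8 at the transition state. The three bonds to hydrogen come with a bond order of 0.42 for H5-H8, a bond order of 0.45 for H5-C5 and a bond order of 0.47 for C8-H8. Inside the ring the carbons are joined by a bond order of 1.26 for C5-C6, a bond order of 1.20 for C3-C8 and a bond order of 1.54 for C6-C3.

How does the path run? Along the path the bonds change in one stage, and along the path H5-C5 and C8-H8 change together. How far has each bond come at the saddle point? H5-H8 has made 42% of its change in bond order at the transition state. H5-C5 has made 51% of its change in bond order. C8-H8 has made 50% of its change in bond order. H5-C5 and C8-H8 are about equally far along at the transition state. On average the three forming and breaking bonds stand at 48% of their change in bond order at the transition state, and the calculation assigns a synchronicity of 0.94 at the transition state. The position of the saddle on the path: the blind forecast that the transition state would be central holds: the transition state is central.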